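Look at what sits on the reacting atoms in this step: `Fc1ccc([C:1]#[N+:8][CH2-:5])cc1.COC[C:3]#[N:6]>>COC[C:3]1=[N:6][CH2:5][N:8]=[C:1]1c1ccc(F)cc1`. On the left you have two molecules. In the first, C1 carries a phenyl ring with a fluorine at the opposite ring position, and it is triply bonded to N8. N8 bears the formal plus charge. Its other neighbour is C5, a methylene end with the formal minus charge. In the second molecule, C3 carries a methoxymethyl group and is triply bonded to N6, the terminal nitrogen of the nitrile.

What must change? Two bonds form, C1-C3 and C5-N6. Now count round the ring on the right: it has five members, three carbons and two nitrogens. The fluorophenyl ring and the methoxymethyl group stand on neighbouring ring carbons, C1 and C3, and the methylene C5 stands between N6 and N8.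

The step drawn here, read from left to right, is a 1,3-dipolar cycloaddition of a nitrile ylide to a nitrile.

Where does the geometry come from? The saddle point and the minima on both sides were optimised at B3LYP-D3(BJ)/def2-SVP, and every other level here is a single point on those geometries. So two questions are open. How high is the barrier at each level? And how far does that number differ from level to level?

Before any number, you need one convention: what follows is electronic energy at B3LYP-D3(BJ)/def2-SVP in the gas phase wherever nothing else is named, with each barrier counted from the separated molecules.

Take M06-2X/6-31G(d) next. What happens to the barrier there? Going from B3LYP-D3(BJ)/def2-SVP to M06-2X/6-31G(d)//B3LYP-D3(BJ)/def2-SVP, in electronic energy in the gas phase, moves the barrier, counted from the separated molecules, by 1.0 kcal/mol, which counts as about the same.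

Now the other single-point level, ωB97M-V/def2-TZVP. How large is the shift this time? Going from B3LYP-D3(BJ)/def2-SVP to ωB97M-V/def2-TZVP//B3LYP-D3(BJ)/def2-SVP, in electronic energy in the gas phase, raises the barrier, counted from the separated molecules, by 3.0 kcal/mol.

With the shifts in hand, you can turn to the barriers themselves, in the same order of levels, starting from the geometry's own. With the saddle point and the minima on both sides kept as optimised at B3LYP-D3(BJ)/def2-SVP, the barrier in electronic energy above the separated molecules in the gas phase comes to 2.3 kcal/mol at B3LYP-D3(BJ)/def2-SVP, 3.3 kcal/mol at M06-2X/6-31G(d) and 5.3 kcal/mol at ωB97M-V/def2-TZVP.

That leaves the other end of the path. How much energy separates the two sides of the step, with the five-membered ring on the right? The first figure is a reaction energy in electronic energy between the separate, relaxed molecules of the two sides at B3LYP-D3(BJ)/def2-SVP in the gas phase that comes to -64.4 kcal/mol. Then comes a reaction energy in electronic energy between the separate, relaxed molecules of the two sides at M06-2X/6-31G(d)//B3LYP-D3(BJ)/def2-SVP in the gas phase that comes to -69.3 kcal/mol. The last figure is a reaction energy in electronic energy between the separate, relaxed molecules of the two sides at ωB97M-V/def2-TZVP//B3LYP-D3(BJ)/def2-SVP in the gas phase that comes to -66.0 kcal/mol.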